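Start with what the drawing shows. In `C=[C:4](O)[CH:6](O)[C-:8]=[NH2+:2]` the carbon C6 carries a hydroxyl group and a hydrogen, and it stands between two neighbours. One neighbour is C4, which bears a hydroxyl group of its own and a double bond to a terminal methylene end. The other is C8, drawn with a negative formal charge and a double bond to N2, and N2 carries two hydrogens and a positive formal charge. In the product `C=[C:4](O)/[C:8]([NH2:2])=[CH:6]/O` the group on C4 sits on C8. The bond C4-C6 breaks and the bond C4-C8 forms. In the drawing C8-N2 drops to a single bond and C8-C6 rises to a double bond, and both formal charges are gone. At the saddle point the reacting atoms C4, C6 and C8 form a ring of three atoms.

What has to be known before any barrier can be quoted? The convention comes before the number: energies are given in electronic energy at B3LYP-D3(BJ)/def2-SVP in the gas phase, unless something else is named, and a barrier is counted from the minimum at the reactant end of the path. The saddle point and the minima on both sides were optimised at B3LYP-D3(BJ)/def2-SVP, and every other level is a single point on those geometries.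

How high is the climb, and how does the number stand when the level is changed? The calculation gives the answer for all three levels: with the saddle point and the minima on both sides kept as optimised at B3LYP-D3(BJ)/def2-SVP, the barrier in electronic energy above the minimum at the reactant end of the path in the gas phase comes to 25.8 kcal/mol at B3LYP-D3(BJ)/def2-SVP, 25.7 kcal/mol at B3LYP/def2-SVP and 27.4 kcal/mol at M06-2X/def2-TZVP.

What about the other end of the path? At the geometry's own level the calculation gives a reaction energy in electronic energy between the minima at the two ends of the path at B3LYP-D3(BJ)/def2-SVP in the gas phase that comes to -37.0 kcal/mol. With the dispersion term left out it gives a reaction energy in electronic energy between the minima at the two ends of the path at B3LYP/def2-SVP//B3LYP-D3(BJ)/def2-SVP in the gas phase that comes to -36.9 kcal/mol. The third level yields a reaction energy in electronic energy between the minima at the two ends of the path at M06-2X/def2-TZVP//B3LYP-D3(BJ)/def2-SVP in the gas phase that comes to -35.3 kcal/mol.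

Now the shifts of the barrier against the geometry's own level, in the same order. What does the dispersion term do here? The calculation gives a plain reply: at B3LYP-D3(BJ)/def2-SVP, in electronic energy, the D3(BJ) dispersion term moves the barrier, counted from the minimum at the reactant end of the path, by 0.1 kcal/mol, which counts as about the same. And what does the step to the third level do? Here, in electronic energy in the gas phase, the change from B3LYP-D3(BJ)/def2-SVP to M06-2X/def2-TZVP//B3LYP-D3(BJ)/def2-SVP raises the barrier, counted from the minimum at the reactant end of the path, by 1.6 kcal/mol.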